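`C[C:8]([CH3:5])=[C:2](C)[CH-:1][N+:10]#[C:6]C#N>>C[C:8](=[CH2:5])/[C:2](C)=[CH:1]\[N:10]=[CH:6]\C#N`

`CC[C:6]#[N+:10][CH-:1][C:2](C)=[C:8](C)[CH3:5]>>CC/[CH:6]=[N:10]/[CH:1]=[C:2](/C)[C:8](C)=[CH2:5]`

The two reactions drawn here belong to one class: read from left to right, each is a [1,6] shift of hydrogen from a methyl group, cis to the dipole on the far carbon of the vinyl group, to the nitrile carbon of a C-vinyl nitrile ylide, giving a 2-azatriene.

Both the cyano member and the ethyl member start from the same chain of atoms, from C5 through to C6. In each starting molecule, C8 carries two methyl groups, one of them the C5 methyl, and has a double bond to C2. C2 carries a methyl group of its own and is joined to C1, a carbon with one hydrogen and a formal negative charge. C1 is joined to N10, which has a formal positive charge and a triple bond to C6. In both members the bond H5-C6 forms and the bond H5-C5 breaks, in the same step. Along the chain, C5-C8 rises to a double bond, C8-C2 drops to a single bond, C2-C1 rises to a double bond and N10-C6 drops from a triple to a double bond. The one change between the members is the group on C6: a cyano group in the cyano member, an ethyl group in the ethyl member. That group sits directly on the atom that takes up H5. Each product is an open chain with three double bonds, with C5 as a methylene end and C6 at the far end, holding H5 and its group.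

Both members' barriers are counted from the reactant at its lowest located minimum; the barriers are given in electronic energy, all of them at B3LYP-D3(BJ)/def2-SVP; at 1.0 kcal/mol or less a gap counts as too close to call; both media use one set of geometries, optimised in the gas phase.

The cyano member's barrier stands at 13.9 kcal/mol and the ethyl member's at 12.2 kcal/mol in the gas phase; the gap is 1.7 kcal/mol, and the lower barrier is the ethyl member's.

The cyano member comes to a barrier of 15.4 kcal/mol in a conductor-like polarizable continuum model of acetonitrile, the ethyl member to one of 13.3 kcal/mol: the two lie 2.1 kcal/mol apart, and the ethyl member has the lower barrier.

The barriers move by +1.5 kcal/mol for the cyano member and by +1.1 kcal/mol for the ethyl member between the gas phase and the conductor-like model of acetonitrile; the ethyl member's barrier less the cyano member's makes a gap of -1.7 kcal/mol before the change and of -2.1 kcal/mol after, a move of 0.4 kcal/mol.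

Taking the counted pairs of the class together, 123 pairs of 113 reactions, a barrier's move has a median size of 1.1 kcal/mol, a gap's move one of 0.2 kcal/mol, and eight of ten gaps move by no more than 0.6 kcal/mol; 40 of the pairs have a gap that is called in the gas phase: in the conductor-like model of acetonitrile the order is kept in 33 of these, turned round in none and too close to call in 7; this pair is among those counted.

When a further pair of the class is taken up, take the gap in the gas phase as the estimate of the gap in the conductor-like model of acetonitrile, usually to within 0.6 kcal/mol; the barriers themselves move at least twice as far: 1.1 kcal/mol in the median against 0.2 kcal/mol; what is counted is what the change of medium does to a pair's gap, not the error of the continuum model.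

For this pair the gap's move is 0.4 kcal/mol: within the 0.6 kcal/mol that covers eight cases of ten; and the order stands: the lower barrier is the ethyl member's in the gas phase and in the conductor-like model of acetonitrile.

How often such an estimate holds was counted on some computed cases of the class; for further cases it may hold less often.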